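`CC[S:2]([CH2:6][CH3:8])=[N:1]C(=O)C1CCC1`

The sulfur atom S2 carries two ethyl groups and a doubly bound nitrogen, N1. N1 in turn bears an acyl group, a carbonyl attached to a four-membered carbon ring. In one of the two ethyl groups, the methylene carbon C6 is bonded to S2, and the neighbouring methyl carbon C8 holds H8. The step as drawn is `CC[S:2]([CH2:6][CH3:8])=[N:1]C(=O)C1CCC1>>[CH2:8]=[CH2:6].CC[S:2][NH:1]C(=O)C1CCC1`. As drawn, from left to right, this step is a syn elimination of a sulfilimine over five centres, the nitrogen taking the beta hydrogen, giving an alkene and a sulfenamide. H8-C8 breaks, H8-N1 forms, C6-S2 breaks, S2-N1 drops to a single bond, and C8-C6 rises to a double bond. C6 and C8 leave as ethene, while S2 keeps the second ethyl group and N1, which now carries the former H8 beside its acyl group.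

The saddle point of this step and the minima on both sides were optimised at B3LYP-D3(BJ)/def2-SVP, and every further level below is a single point on those geometries. How high does the saddle point lie above the reactant? How far does that figure differ from one level to the next, and on which side of zero does the reaction energy fall at each? Here the level is B3LYP-D3(BJ)/def2-SVP in the gas phase, energies are told in electronic energy and a barrier is measured from the reactant at its lowest located minimum, save where something else is named. For this saddle point the calculation finds a barrier of 24.9 kcal/mol above the reactant at its lowest located minimum, in electronic energy at B3LYP-D3(BJ)/def2-SVP in the gas phase. Alongside it stands a -0.4 kcal/mol reaction energy between the separate, relaxed molecules of the two sides, in electronic energy at B3LYP-D3(BJ)/def2-SVP in the gas phase.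

The first variation takes away the dispersion term and keeps the basis set. What does that term contribute here? This level returns a barrier of 25.3 kcal/mol above the reactant at its lowest located minimum, in electronic energy at B3LYP/def2-SVP//B3LYP-D3(BJ)/def2-SVP in the gas phase. For the two sides it has a -6.1 kcal/mol reaction energy between the separate, relaxed molecules of the two sides, in electronic energy at B3LYP/def2-SVP//B3LYP-D3(BJ)/def2-SVP in the gas phase. At B3LYP-D3(BJ)/def2-SVP, in electronic energy, the D3(BJ) dispersion term moves the barrier, counted from the reactant at its lowest located minimum, by 0.4 kcal/mol: the two values count as about the same.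

The next two levels keep the functional and the dispersion term and vary the basis set. How far does each basis set shift the barrier of this saddle point? The first of them comes to a barrier of 28.4 kcal/mol above the reactant at its lowest located minimum, in electronic energy at B3LYP-D3(BJ)/6-31G(d)//B3LYP-D3(BJ)/def2-SVP in the gas phase. Its figure for the two sides is a 3.6 kcal/mol reaction energy between the separate, relaxed molecules of the two sides, in electronic energy at B3LYP-D3(BJ)/6-31G(d)//B3LYP-D3(BJ)/def2-SVP in the gas phase. In electronic energy in the gas phase, the change from B3LYP-D3(BJ)/def2-SVP to B3LYP-D3(BJ)/6-31G(d)//B3LYP-D3(BJ)/def2-SVP raises the barrier, counted from the reactant at its lowest located minimum, by 3.5 kcal/mol. The second of them comes to a barrier of 29.6 kcal/mol above the reactant at its lowest located minimum, in electronic energy at B3LYP-D3(BJ)/def2-TZVP//B3LYP-D3(BJ)/def2-SVP in the gas phase. Its figure for the two sides is a 2.6 kcal/mol reaction energy between the separate, relaxed molecules of the two sides, in electronic energy at B3LYP-D3(BJ)/def2-TZVP//B3LYP-D3(BJ)/def2-SVP in the gas phase. In electronic energy in the gas phase, the change from B3LYP-D3(BJ)/def2-SVP to B3LYP-D3(BJ)/def2-TZVP//B3LYP-D3(BJ)/def2-SVP raises the barrier, counted from the reactant at its lowest located minimum, by 4.7 kcal/mol.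

Two levels built on other functionals remain. The first of this pair yields a barrier of 32.8 kcal/mol above the reactant at its lowest located minimum, in electronic energy at M06-2X/6-31G(d)//B3LYP-D3(BJ)/def2-SVP in the gas phase. With it comes a 2.6 kcal/mol reaction energy between the separate, relaxed molecules of the two sides, in electronic energy at M06-2X/6-31G(d)//B3LYP-D3(BJ)/def2-SVP in the gas phase. In electronic energy in the gas phase, the change from B3LYP-D3(BJ)/def2-SVP to M06-2X/6-31G(d)//B3LYP-D3(BJ)/def2-SVP raises the barrier, counted from the reactant at its lowest located minimum, by 7.9 kcal/mol. The last level yields a barrier of 34.3 kcal/mol above the reactant at its lowest located minimum, in electronic energy at ωB97X-D/def2-TZVP//B3LYP-D3(BJ)/def2-SVP in the gas phase. With it comes a 3.1 kcal/mol reaction energy between the separate, relaxed molecules of the two sides, in electronic energy at ωB97X-D/def2-TZVP//B3LYP-D3(BJ)/def2-SVP in the gas phase. In electronic energy in the gas phase, the change from B3LYP-D3(BJ)/def2-SVP to ωB97X-D/def2-TZVP//B3LYP-D3(BJ)/def2-SVP raises the barrier, counted from the reactant at its lowest located minimum, by 9.4 kcal/mol.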